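Start with what is drawn. The reactant `[H]/[N:8]=[C:9](\C)[CH:6]([NH2:2])[CH2:4]C` has an imine carbon, C9, which carries a methyl group and the imine nitrogen N8. Next to it sits C6, which carries one hydrogen, the amino nitrogen N2 and an ethyl group attached through its methylene carbon C4. In the product `[H]/[N:2]=[CH:6]/[C:9](C)([NH2:8])[CH2:4]C` the ethyl group stands on C9, which now bears the methyl group, the ethyl group and an amino nitrogen, N8. C6 has become the imine carbon, joined to N2. Four bonds are redrawn. C9-C4 forms and C4-C6 breaks, which moves the ethyl group to the neighbouring carbon. N8-H2 forms and N2-H2 breaks, which moves one hydrogen from one nitrogen to the other. C6-N2 rises to a double bond and C9-N8 drops to a single bond. At the transition state the reacting atoms form a ring of six atoms.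

From the structures alone, the forecaster reasoned that the shift of the ethyl carbon would be the hard part. It reasoned that C4 would have to bridge C6 and C9 with poor overlap, and that neither nitrogen would start out charged. The barrier should therefore stand above what a simple proton transfer costs, in the forecaster's view. The forecaster thought that one imine is traded for another at little net cost in energy, so the transition state should sit in the middle of the path. The forecaster pictured the hydrogen as a soft follower of the charge that would build on N8. It expected the carbon shift to define the transition state, with H2 expected to stay on N2 until then. The stretching of N2-H2 should then come before the closing of N8-H2, and the path would divide into a heavy-atom stage and a proton stage after it.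

Now the calculation. Two conventions are needed: what follows is electronic energy at B3LYP-D3(BJ)/def2-SVP in the gas phase wherever nothing else is named, with each barrier counted from the minimum at the reactant end of the path, and by bond order is meant the Wiberg bond order in the IAO basis.

The place to look on the way up is H2 between the two nitrogens, and beside it the two bonds of C4. 25% into the stretch of the path in which the bonds change, the electronic energy at B3LYP-D3(BJ)/def2-SVP in the gas phase stands at 49.4 kcal/mol above the minimum at the reactant end of the path; C9-C4 is 2.32 Å long (bond order 0.13), N8-H2 is 1.12 Å long (0.63), C4-C6 is 1.77 Å long (0.69), N2-H2 is 1.58 Å long (0.26).

Where is the top? The transition state lies at 36% of the stretch of the path in which the bonds change. For the height, the path shows a barrier of 51.2 kcal/mol in electronic energy above the minimum at the reactant end of the path at B3LYP-D3(BJ)/def2-SVP in the gas phase. A single-point energy on the same geometries yields a barrier of 54.9 kcal/mol in electronic energy above the minimum at the reactant end of the path at ωB97M-V/def2-TZVP//B3LYP-D3(BJ)/def2-SVP in the gas phase. On the height, the blind forecast of 40.0 kcal/mol for the barrier in electronic energy above the minimum at the reactant end of the path at B3LYP-D3(BJ)/def2-SVP in the gas phase lies 11.2 kcal/mol under the calculated value. The blind forecast that the transition state would be central holds: judged by how far the bond changes have come, the transition state is central.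

Past the top, the thing to watch is where C4 stands between its old partner C6 and its new partner C9. 75% into the stretch of the path in which the bonds change, the electronic energy at B3LYP-D3(BJ)/def2-SVP in the gas phase stands at 37.9 kcal/mol above the minimum at the reactant end of the path; C9-C4 is 2.07 Å long (bond order 0.58), N8-H2 is 1.02 Å long (0.86), C4-C6 is 2.26 Å long (0.13), N2-H2 is 2.07 Å long (0.05).

That leaves the sequence of the bond changes. For the hydrogen, N2-H2 is half changed at 18% of the stretch of the path in which the bonds change, and N8-H2 is half changed at 18% of that stretch. As to the two nitrogen-hydrogen bonds, the blind forecast that N2-H2 would change before N8-H2 along the path does not hold: along the path N2-H2 and N8-H2 change together. For the ethyl carbon, C4-C6 is half changed at 38% of the stretch of the path in which the bonds change, while C9-C4 is half changed at 65% of that stretch. Between hydrogen and carbon, along the path C9-C4 lags behind N8-H2. The blind forecast that H2 would stay on N2 until the transition state and follow the carbon shift does not hold: the hydrogen moves first, before the top. Within the carbon shift itself, along the path C9-C4 lags behind C4-C6. And the shape of the whole path: the blind forecast that the path would run in two stages does not hold: the path has a single stage.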